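The bonds that have to be made and broken in `C[SiH2:8][O:1]/[CH:2]=[CH:6]\[C:5](C)=[O:4]>>C[SiH2:8][O:4]/[C:5](C)=[CH:6]\[CH:2]=[O:1]` are two: O4-Si8 forms and O1-Si8 breaks. Four further bonds answer to that exchange in the same step: C5-C6 rises to a double bond, C2-O1 rises to a double bond, O4-C5 drops to a single bond and C6-C2 drops to a single bond. On the left side of the arrow, O1 joins Si8 to C2, and C2 bears one hydrogen and is doubly bonded to C6. C6 is singly bonded to C5, which carries a methyl group and is doubly bonded to O4, a ketone oxygen. O1 and C5 stand cis across the double bond between C2 and C6. The chain O1, C2, C6, C5, O4 thus holds five atoms with an oxygen at each end, and Si8 is attached to one of those ends. On the right side, O4 joins Si8 to C5, C5 keeps its methyl group and is doubly bonded to C6, and C6 is singly bonded to C2, now an aldehyde carbon doubly bonded to O1. O4 and C2 stand cis across the double bond between C5 and C6. Si8 keeps its methyl group and its two hydrogens throughout. No carbon-carbon bond forms or breaks, and both sides hold the same atoms, so the reaction is an isomerisation: the silicon passes from one oxygen of the chain to the other, and the carbonyl group passes from C5 to C2. The drawings fix the two ends of this reorganisation and nothing between them. How high is the saddle point that joins those two ends?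

Each number in a solvent rests on single points at the gas-phase geometries, in electronic energy at B3LYP-D3(BJ)/def2-SVP, and is set against the gas phase; the barrier is counted from the minimum at the reactant end of the path; up to 0.5 kcal/mol counts as about the same. The calculation gives this step a barrier of 6.0 kcal/mol in the gas phase. The saddle point in question joins the structure with Si8 on O1 to the structure with Si8 on O4. Acetonitrile lowers the barrier by 1.4 kcal/mol in the conductor-like model and lowers it by 1.6 kcal/mol in SMD. Toluene lowers the barrier by 0.7 kcal/mol in the conductor-like model and lowers it by 0.7 kcal/mol in SMD. In the conductor-like model the barrier comes out 0.7 kcal/mol lower in acetonitrile than in toluene. By charge is meant the IAO charge. The labelled atoms as drawn are O1, C2, C6, C5, O4 and Si8, and the bonds that change at them are O4-Si8, O1-Si8, C5-C6, C2-O1, O4-C5 and C6-C2. Signs aside, the labelled atoms bear about as much charge at the transition state as at the reactant end of the path. In every 100 steps computed alike whose labelled atoms bear about as much charge, signs aside, at the transition state, acetonitrile in the conductor-like model lowers the barrier in 46, raises it in 18 and leaves it about the same in 36: this step belongs to the 46 with the lower barrier; in SMD acetonitrile lowers this step's barrier.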